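`c1ccc([N-:5][N+:9]#[CH:7])cc1.CCO[C:2]#[CH:8]`

Two bonds have to be made in this step, C7-C8 and N5-C2, and each of them joins one molecule to the other. The reaction as drawn is `c1ccc([N-:5][N+:9]#[CH:7])cc1.CCO[C:2]#[CH:8]>>CCO[c:2]1[n:5](-c2ccccc2)[n:9][cH:7][cH:8]1`. As drawn, from left to right, this step is a 1,3-dipolar cycloaddition of a nitrile imine to an alkyne. On the left, `[CH:7]#[N+:9][N-:5]c1ccccc1` holds a chain of three atoms, N5, N9 and C7, with the phenyl group on N5 and one hydrogen on C7. The formal charges sit on the two nitrogens: minus on N5, plus on N9. C7-N9 is drawn as a triple bond, and N9-N5 as a single bond. The other molecule, `[CH:8]#[C:2]OCC`, carries the ethoxy group on C2 and one hydrogen on C8, and C8-C2 is drawn as a triple bond. On the right, `CCO[c:2]1[cH:8][cH:7][n:9][n:5]1-c1ccccc1` holds a ring of five atoms, C2, N5, N9, C7 and C8. The phenyl group stays on N5 and the ethoxy group on C2, two neighbouring ring atoms. N9 stands between N5 and C7 in that ring, and C8 between C7 and C2. Both of the new bonds belong to this ring, and no atom leaves either molecule. The drawing leaves two things open: how high the barrier is, and where along the way the transition state stands.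

The setting, unless another is named: electronic energy, B3LYP-D3(BJ)/def2-SVP, the gas phase, with a barrier measured from the complex of the two partners. Bond orders are Wiberg bond orders in the IAO basis. The atoms to look at are C7 and C8, then N5 and C2. In the calculation, the point at 2% of the stretch of the path in which the bonds change has an electronic energy at B3LYP-D3(BJ)/def2-SVP in the gas phase of 7.9 kcal/mol above the complex of the two partners, with 2.58 Å for C7-C8 (bond order 0.09), 2.62 Å for N5-C2 (0.06).

Where does the transition state lie along this stretch? 16% of the stretch of the path in which the bonds change lies before the transition state. By the forming bonds, what position does that transition state take? The two forming bonds have made 14% of their change in bond order at the transition state, on average: by that measure (under 40% early, over 60% late) it is early; where it lies on the way, in per cent of the stretch, is another measure. And how high does it stand? The calculation gives a barrier of 10.3 kcal/mol at B3LYP-D3(BJ)/def2-SVP in the gas phase, in electronic energy, above the complex of the two partners. Beside it stands a barrier of 12.8 kcal/mol at ωB97M-V/def2-TZVP//B3LYP-D3(BJ)/def2-SVP in the gas phase, in electronic energy, above the complex of the two partners. The path runs in one stage.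

Past the transition state, the atoms to look at are again C7, C8, N5 and C2. For these four atoms, the point at 97% of the stretch of the path in which the bonds change has an electronic energy at B3LYP-D3(BJ)/def2-SVP in the gas phase of 91.5 kcal/mol below the complex of the two partners, with 1.44 Å for C7-C8 (bond order 1.26), 1.49 Å for N5-C2 (1.08). The point at 97% of that stretch is not the path's end: its energy stands 16.5 kcal/mol above the minimum at the product end of the path. The whole path carries a -108.0 kcal/mol reaction energy at B3LYP-D3(BJ)/def2-SVP in the gas phase, in electronic energy, between the minima at the two ends of the path.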